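What sits on the reacting atoms? In the imine `[H]/[N:4]=[C:3](\C)CC`, C3 carries a methyl and an ethyl group and is doubly bonded to N4, which bears one hydrogen. In the acid `O=[C:1](O)[CH3:9]`, C1 carries a carbonyl oxygen, a hydroxyl group and the methyl carbon C9.

Which bonds change? The product `CC[C:3](C)([NH:4][C:1](=O)O)[CH3:9]` has N4 bonded to C1 and the methyl carbon C9 bonded to C3. C9-C3 forms, C1-N4 forms and C9-C1 breaks. C3-N4 drops to a single bond. The four reacting atoms C1, N4, C3 and C9 make up a ring of four atoms at the transition state.

What would one expect from the structures alone? The forecaster reasoned that a plain carbon-carbon single bond has to be cleaved within a small ring. It expected the migrating methyl carbon to bridge two carbons in an arrangement close to five-coordinate, and it expected a very high barrier for that reason. The forecaster thought that attack of the nitrogen lone pair on the carboxyl carbon should cost little and should make C3 a readier taker of the methyl group. The forecaster also argued that the hydroxyl group on C1 would blunt that attack. It expected the new carbon-nitrogen bond to be close to complete at the saddle point, though longer than in the product. The bond from C1 to the methyl carbon should be clearly stretched, the forecaster judged, with a smaller share of its change made than the carbon-nitrogen bond.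

The RGD1 data set reports no path followed from this saddle point at a DFT level; it assigned the saddle point to this reaction with a trained classifier. The saddle point and the energies are the set's: electronic energies at B3LYP-D3/TZVP in the gas phase, each side as the set optimised it, each molecule on its own. Ours, at B3LYP-D3(BJ)/def2-SVP on the set's geometries, are the bond orders (Wiberg, IAO basis) and the IAO charges.

How long are the three bonds at the saddle point? The optimised structure has 2.36 Å for C9-C3 and 1.51 Å for C1-N4 and 1.98 Å for C9-C1 at the transition state. On the bond to nitrogen: the forecast of 1.50 Å for C1-N4 came out 0.01 Å too short, which counts as a hit. For the breaking bond, the forecast of 2.05 Å for C9-C1 came out 0.07 Å too long, which counts as a hit.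

How far has each bond come? C1-N4 stands at 73% of its change in bond order, and C9-C1 stands at 50% of its change in bond order. The forecast that C1-N4 would be further along than C9-C1 at the transition state holds: at the transition state, C9-C1 is less advanced than C1-N4; by the shares of their change, 73% for C1-N4 and 50% for C9-C1. The remaining bond is the one to C3: C9-C3 stands at 24% of its change in bond order. Over the ring as a whole, the three forming and breaking bonds have made 49% of their change in bond order on average, and the saddle point is central.

How high is the climb? The calculation finds a 74.6 kcal/mol barrier above the separate reactants. As to that height, the blind forecast of 85.0 kcal/mol for the barrier came out 10.4 kcal/mol too high.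

How do the two sides compare? Between reactants and product there is a reaction energy of -28.7 kcal/mol. The way back faces a 103.3 kcal/mol reverse barrier above the product.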